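`N[C:3](N)=[CH:8]C[C:4](=O)[OH:1]`

The bonds to be made are C4-C8 and C3-O1, and the bond to be broken is C4-O1, in `N[C:3](N)=[CH:8]C[C:4](=O)[OH:1]>>N[C:3](N)([OH:1])[C@@H:8]1C[C:4]1=O`. This step is classed by the bonds that change in it: a carbon-carbon bond forms, a carbon-oxygen bond forms, a carbon-oxygen bond breaks and a carbon-carbon double bond becomes a single bond; the other members are steps that start from one molecule, taken from a public data set and computed anew, that share this pattern. In the steps of one class the same bonds change and the same ones share an atom; the members have at most 10 non-hydrogen atoms. The reactant `N[C:3](N)=[CH:8]C[C:4](=O)[OH:1]` is an open-chain carboxylic acid with a chain of four carbons. C4 is the acid carbon: it carries a doubly bonded oxygen and the hydroxyl group whose oxygen is O1. A methylene group joins C4 to C8. C8 bears one hydrogen and stands in a double bond to C3, and C3 carries two amino groups and no hydrogen. Beside the three bonds named at the start, C3-C8 drops to a single bond. At the saddle point C3, C8, C4 and O1 form a ring of four atoms. The product `N[C:3](N)([OH:1])[C@@H:8]1C[C:4]1=O` is a cyclopropanone, with a new three-membered carbon ring made up of C4, C8 and the methylene carbon. C4 is now the ring's ketone carbon, and C8 is a stereocentre bearing one hydrogen and C3. C3 now carries the two amino groups and the hydroxyl group of O1. Barriers from the minimum at the reactant end of the path, in electronic energy, in the gas phase, on geometries optimised at B3LYP-D3(BJ)/def2-SVP. The barrier of this step: 69.9 kcal/mol at B3LYP/def2-SVP; 69.1 kcal/mol at B3LYP-D3(BJ)/def2-SVP; the move, -0.8 kcal/mol. Eight of ten of the 125 steps of its class computed alike show a move between -1.5 kcal/mol and +0.1 kcal/mol, with a median of -0.6 kcal/mol: this step lies inside that span. The class moves by -0.6 kcal/mol in the median, by less than its allowance; on a single step the median may help or not; the barrier at B3LYP-D3(BJ)/def2-SVP of a next step computed alike is estimated by its barrier at B3LYP/def2-SVP with the class's median added, give or take 0.9 kcal/mol: in the class itself that held for eight of ten or more of the steps. Taken as it is, this step's barrier at B3LYP/def2-SVP misses the one at B3LYP-D3(BJ)/def2-SVP by 0.8 kcal/mol; adding the median gives 69.3 kcal/mol and leaves 0.2 kcal/mol: within the allowance. The 125 steps counted include this step.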